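Start with the neighbours of the bond that turns, in this benzimidazole with a methyl group on its fused benzene ring: `Cc1cccc2c1[n:6][c:8](-[c:9]1[c:2]([F:1])ccc[c:7]1[F:4])[n:3]2S(=O)(c1ccccc1)=[O:5]`. Around C9-C8, N3 bears a sulfonyl group, N6 is bare, C2 bears a fluorine and C7 bears a fluorine. The methyl group sits on the benzene carbon beside the ring junction that holds N6. The sulfonyl group on N3 carries a phenyl ring of its own, and O5 is one of its oxygens. C9 belongs to the difluorophenyl ring and C8 to the five-membered ring, and the bond C9-C8 is the moving part. No bond forms or breaks: this is a biaryl-type turn through the plane. Both rings stay whole through the turn, and the run ends on a structure drawn like its start. Structures and energies come from the neural network potential OrbMol v2. Before any of that was run, a forecast was written from the drawing alone.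

The forecaster began with the uneven sides of the five-membered ring: a bare nitrogen at N6 on one, the phenylsulfonyl group at N3 on the other. It judged that the methyl group pointed away and mattered little. In a flat form, it reasoned, the fluorine on C2 would meet the lone pair of N6 in a mild electrostatic repulsion, while the fluorine on C7 would be driven toward the sulfur and its oxygens, the serious clash. It therefore pictured a strongly twisted start, short of perpendicular, with some conjugation kept and the sulfonyl's phenyl ring folded over one face, leaning toward the fluorinated ring. It took the barrier to be set by pushing the fluorine on C7 past the sulfonyl, with the lone-pair repulsion at N6 adding to the cost. The wide exterior angles of the five-membered ring, a tilting sulfonyl, a bending C8-C9 bond, oxygens straddling the fluorine and regained conjugation all seemed to it reliefs that held the cost well below that of a truly locked biaryl.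

Here is what the calculation gave. The potential was trained to match ωB97M-V with def2-TZVPD. Take the resting shape first. The angle between the two ring planes is about 75° at the outset, 17° at the top and about 75° at the finish. For the twist at the start the forecast was 63°, about 12° too narrow. Next, follow the fluorines through the turn. At the top C2 faces N6 and C7 faces N3. At the top the dihedral angle C2-C9-C8-N3 comes to 158°. Where C2 passes N6, the nearest approach is F1···N6 at 2.51 Å. Where C7 passes N3, the nearest approach is F4···O5 at 2.50 Å. The ring frame and the bond itself come next. At the outset the angle C9-C8-N6 is 124°, at the top 117°, at the finish 124°. C9-C8 reads 1.49 Å at the top, against 1.48 Å at the outset and 1.48 Å at the finish. That leaves the cost of the turn. The measure is gas-phase electronic energy, from the first minimum. The path crosses a saddle point 22.4 kcal/mol above the start. The path was traced from a single initial conformer. The end lies at 0.0 kcal/mol against the start, which counts as level. A turn in the opposite sense is equivalent in the drawing, as one ring is symmetric about the axis, and was not computed. Set the forecast beside that figure. On the barrier the forecaster named 13.0 kcal/mol, which is 9.4 kcal/mol too low.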